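Notes to self on this step. The forecaster saw the two structures, the bonds that change, the level, the medium and what was asked. It saw no number of the calculation, so every energy and every distance was still open to it.

Read the drawing first. Partner A is `[CH2:7]=[C:9]=O`, which bears C7 and C9, and partner B is `C[Si](C)(C)C=[C:8]=[O:2]`, which bears O2 and C8. The step drawn here, read from left to right, is a [2+2] cycloaddition of two ketenes to a 4-alkylidene beta-lactone (the diketene type). C7 is the methylene end of partner A and C9 is its carbonyl carbon. C8 is the central carbon of partner B and O2 is its oxygen. The trimethylsilyl group stands on the carbon next to C8. Two bonds form, C7-C8 and C9-O2. C7-C8 joins the end of partner A to the middle of partner B, and C9-O2 joins the middle of partner A to the end of partner B. C7-C9 drops to a single bond, and so does C8-O2. The product as drawn holds a four-membered ring with a carbonyl group on it and an exocyclic double bond to the carbon with the trimethylsilyl group.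

The forecaster reasoned that C7-C8 should run ahead of C9-O2. It argued that C7 would bring the nucleophilic character of its carbon-carbon double bond and that C8 would be the electrophilic site of a cumulated carbonyl. Once that contact built up, O2 should gain negative charge and swing in to close onto C9. The forecaster expected a C7-C8 distance that had come some way in and a C9-O2 distance that would still be long. The forecaster thought that the silyl group should work against the step in two ways. Donation from silicon should make C8 less electrophilic toward C7, and the size of the group should get in the way of the approach. The forecaster concluded that both effects should add to the barrier above the complex of the two partners. It pictured a partly formed C7-C8 bond, a long C9-O2 distance and cumulene geometries only partly bent. The forecaster concluded that the transition state should be central, about midway between reactants and product.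

Now the calculation. What follows is electronic energy at ωB97M-V/def2-TZVP on geometries from B3LYP-D3(BJ)/def2-SVP in the gas phase wherever nothing else is named, with each barrier counted from the complex of the two partners. How much does it cost to bend each partner into its transition-state shape, and how much comes back once the two interact? The electronic distortion energy of partner A at B3LYP-D3(BJ)/def2-SVP in the gas phase, 10.8 kcal/mol, is smaller than that of partner B, 28.4 kcal/mol. Against these two costs stands an electronic interaction energy of -13.6 kcal/mol between the two distorted partners at the transition state at B3LYP-D3(BJ)/def2-SVP in the gas phase. The 10.8 kcal/mol of electronic energy to distort partner A, the 28.4 kcal/mol of electronic energy to distort partner B and the electronic interaction energy of -13.6 kcal/mol between them add up to the barrier of 25.6 kcal/mol in electronic energy above the separated molecules at B3LYP-D3(BJ)/def2-SVP in the gas phase. The step as a whole faces a barrier in electronic energy above the complex of the two partners at ωB97M-V/def2-TZVP//B3LYP-D3(BJ)/def2-SVP in the gas phase that comes to 29.4 kcal/mol. The blind forecast of 28.0 kcal/mol for the barrier in electronic energy above the complex of the two partners at ωB97M-V/def2-TZVP//B3LYP-D3(BJ)/def2-SVP in the gas phase was 1.4 kcal/mol too low, which counts as a hit. Over the whole path the balance is a reaction energy of -17.7 kcal/mol in electronic energy between the minima at the two ends of the path at ωB97M-V/def2-TZVP//B3LYP-D3(BJ)/def2-SVP in the gas phase.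

How far apart are the reacting atoms at the top of the climb? For the carbon-carbon contact the optimised structure has a C7-C8 distance of 1.69 Å at the transition state. The forecast of 2.05 Å for C7-C8 was 0.36 Å too long. Next the carbon-oxygen contact, where the same structure has a C9-O2 distance of 2.34 Å. The forecast of 2.45 Å for C9-O2 was 0.11 Å too long, which counts as a hit. The yardstick for both is the finished ring, with a C7-C8 distance of 1.51 Å at the product end of the path and a C9-O2 distance of 1.39 Å.

Where do the frontier orbitals of the separate partners lie? Partner A brings the HOMO of partner A at -6.7 eV at B3LYP-D3(BJ)/def2-SVP and the LUMO of partner A at -1.1 eV at B3LYP-D3(BJ)/def2-SVP. Partner B brings the HOMO of partner B at -6.5 eV at B3LYP-D3(BJ)/def2-SVP and the LUMO of partner B at -0.7 eV at B3LYP-D3(BJ)/def2-SVP. The gap from the HOMO of partner A to the LUMO of partner B at B3LYP-D3(BJ)/def2-SVP, 6.0 eV, is larger than the gap from the HOMO of partner B to the LUMO of partner A at B3LYP-D3(BJ)/def2-SVP, 5.4 eV.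

Then charges and bond orders. By bond order is meant the Wiberg bond order in the IAO basis, by charge the IAO charge, at B3LYP-D3(BJ)/def2-SVP. Partner A has given up 0.45 e of charge at the transition state, and partner B has taken up 0.45 e of charge at the transition state. The two new links show a C7-C8 bond order of 0.67 at the transition state and a C9-O2 bond order of 0.15. The two drawn double bonds show a C7-C9 bond order of 1.24 and a C8-O2 bond order of 1.44. The path has a single stage, and along the path C7-C8 changes before C9-O2. On average the two forming bonds stand at 41% of their change in bond order at the transition state. The blind forecast that the transition state would be central holds: this is a central transition state.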